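Bonds to track in `c1ccc([C:4]2=[CH:9][C:3](=[O:7])[C:6](=[O:10])[N:2]2c2ccoc2)cc1>>c1ccc(/[C:4]([CH:9]=[C:3]=[O:7])=[N:2]\c2ccoc2)cc1.[C-:6]#[O+:10]`: N2-C6 and C6-C3 are the two that break, and no bond forms between atoms that were apart on the reactant side. The step drawn here, read from left to right, is a loss of carbon monoxide from a pyrrole-2,3-dione to an imidoylketene. The reactant, `[O:7]=[C:3]1[CH:9]=[C:4](c2ccccc2)[N:2](c2ccoc2)[C:6]1=[O:10]`, is a single five-membered ring made of N2, C4, C9, C3 and C6. C6 is a lactam carbonyl carbon double-bonded to O10, sitting between N2 and C3. C3 is a ketone carbon bearing O7, and the two carbonyl groups are neighbours in the ring. C4 and C9 share the ring's one carbon-carbon double bond. On N2 sits a furyl group, attached through a furan carbon that has no bond to the furan oxygen. C4 carries a phenyl group, and C9 carries one hydrogen. The product side has two molecules. One is `[C-:6]#[O+:10]`, carbon monoxide, made of C6 and O10: C6-O10 rises to a triple bond as drawn, with a formal negative charge on C6 and a formal positive charge on O10. The other is `[O:7]=[C:3]=[CH:9]/[C:4](=[N:2]/c1ccoc1)c1ccccc1`, an open chain in which the ring is gone. In it N2-C4 rises to a double bond, the imine of the chain. C9-C4 drops to a single bond. C3-C9 rises to a double bond. C3 is now the middle carbon of the ketene unit running from C9 to O7. A single level serves throughout, B3LYP-D3(BJ)/def2-SVP in the gas phase, for geometries and harmonic frequencies too; both reaction energies are taken between the separate, relaxed molecules of the two sides, the reactant side's energy being taken off the product side's; in this class one molecule becomes two. This step has an electronic reaction energy of 37.2 kcal/mol; with zero-point energy it stands at 32.4 kcal/mol: a correction of -4.8 kcal/mol. Every vibration keeps some energy even at absolute zero, its zero-point energy; two molecules made from one have fewer vibrations together than the one had. Taking every class together, over 8,144 computed steps in which one molecule becomes two, none larger than 24 non-hydrogen atoms, the correction has a median of -3.8 kcal/mol, and four in five lie between -5.0 kcal/mol and -2.4 kcal/mol; for any such step of a class not counted here: take 3.8 kcal/mol off its electronic reaction energy; margin 1.4 kcal/mol. Counting this class alone, 226 steps give a median correction of -4.8 kcal/mol, four in five between -5.1 kcal/mol and -4.6 kcal/mol; this step's own correction lies inside that range. The finer rule puts the reaction energy with zero-point energy of a further step of the class at its electronic reaction energy less 4.8 kcal/mol, margin 0.3 kcal/mol, as far as that range reaches from the median; it is the correction's spread that the margin measures: how accurate the reaction energy is at this level is another matter. Worked on this step, the rule by the count of molecules gives 33.4 kcal/mol; computed: 32.4 kcal/mol; 1.0 kcal/mol apart, inside the count's margin of 1.4 kcal/mol. The class's rule on this step: 37.2 kcal/mol less 4.8 kcal/mol gives 32.4 kcal/mol, which is the computed value to the tenth; of the two the class's rule lands nearer. With the geometries unchanged, a better level, ωB97M-V/def2-TZVP, gives this step an electronic reaction energy of +27.8 kcal/mol.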